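Let us start with what the forecaster could see, and what it could not. It saw two structures, the list of bonds that change, the level, the medium and the question. You get the same view: `C=[N:5][NH:2]C/[CH:9]=[C:8](/C)N>>C=[N:5][C:8](C)(N)[CH:9]1C[NH:2]1`. What it lacked was every number of the calculation: each energy, each length, each bond order.

So read the drawing as it did. In the reactant N2 and N5 are joined by a single bond. N5 carries a double bond to a methylene end, and N2 leads through a methylene carbon to C9. C9 is double-bonded to C8, which bears a methyl group and an amino group. Now look at the product. C8 holds its methyl and amino groups and is joined to N5 as well, while N2, C9 and the methylene carbon make up a three-membered ring. Two bonds form, N2-C9 and C8-N5. N2-N5 breaks, and C8-C9 drops to a single bond.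

What would you reason from that alone? The forecaster reasoned that the amino group on C8 would stabilise positive character at that carbon. It expected this to help the bond from N5 to C8 and to make that bond run somewhat ahead. The forecaster expected N2-C9 to lag and stay longer at the transition state, since that bond would have to close a small ring. And the barrier? The forecaster thought the cleavage of N2-N5 would not be costly in itself. It judged that making a small ring while disrupting the conjugation of the amino group with the double bond would demand distortion. The forecaster argued that this distortion should fix the size of the barrier. It pictured the C8 side as advanced and the ring as still open at the transition state. The forecaster concluded that the transition state should sit near the middle of the path.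

Now to the calculation, and to the geometry before anything else. Take the ring bond N2-C9. The path finishes with N2-C9 at 1.46 Å at the product end of the path. The calculation places N2-C9 at 1.53 Å at the transition state. The forecast of 2.25 Å for N2-C9 was 0.72 Å too long.

Then the other new bond, whose target is C8-N5 at 1.47 Å at the product end of the path. The optimised saddle point shows C8-N5 at 1.79 Å at the transition state. The forecast of 2.05 Å for C8-N5 was 0.26 Å too long. Set the two side by side: C8-N5 at the transition state, 1.79 Å, is longer than N2-C9, 1.53 Å.

And the bond that breaks? The path opens with N2-N5 at 1.33 Å at the reactant end of the path, and the saddle point has N2-N5 at 1.50 Å at the transition state.

Bond orders come next, and with them a convention: by bond order is meant the Wiberg bond order in the IAO basis, by charge the IAO charge, at B3LYP-D3(BJ)/def2-SVP. The computed values include an N2-N5 bond order of 0.86 at the transition state and a C8-C9 bond order of 0.98. For the two new bonds, the bond order of N2-C9 at the transition state, 0.83, is larger than that of C8-N5, 0.61.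

How far has each bond come? For the ring bond, N2-C9 has covered 83% of the way to its product bond order at the transition state. For the bond to C8, C8-N5 has covered 63% of the way to its product bond order. The forecast that C8-N5 would run ahead, with N2-C9 lagging and staying longer at the transition state, does not hold. For the bond that breaks, N2-N5 has covered 28% of the way to its product bond order. On average the three forming and breaking bonds stand at 58% of their change in bond order, and the calculation condenses the spread into a synchronicity of 0.74 at the transition state. Where does that leave the saddle point on the path? The blind forecast that the transition state would be central holds: the transition state is central.

What about the sequence? Along the path N2-C9 changes before N2-N5, and along the path C8-N5 changes before N2-N5. The path has a single stage.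

The two atoms of the ring bond are worth a look for their charges: -0.27 e on C9 at the reactant end of the path and -0.22 e on N2. Next to those stand -0.03 e on C9 at the transition state and -0.07 e on N2.

That leaves the energy, and you need its terms: barriers are counted from the minimum at the reactant end of the path; unless something else is named they are given in electronic energy, in the gas phase, at M06-2X/def2-TZVP//B3LYP-D3(BJ)/def2-SVP. For the step as a whole the calculation gives a reaction energy of -1.9 kcal/mol in electronic energy between the minima at the two ends of the path at M06-2X/def2-TZVP//B3LYP-D3(BJ)/def2-SVP in the gas phase. And how high is the climb? It comes out as a barrier in electronic energy above the minimum at the reactant end of the path at M06-2X/def2-TZVP//B3LYP-D3(BJ)/def2-SVP in the gas phase that comes to 94.6 kcal/mol. The blind forecast of 40.0 kcal/mol for the barrier in electronic energy above the minimum at the reactant end of the path at M06-2X/def2-TZVP//B3LYP-D3(BJ)/def2-SVP in the gas phase was 54.6 kcal/mol too low.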